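`Fc1c(F)c(F)c(/[CH:4]=[S+:9]/[O-:3])c(F)c1F.FC(F)(F)[C:8]#[CH:7]`

Trust nothing yet: start at the reactant end of the path, where every bond stands as drawn on the left-hand side. One partner has C4 doubly bonded to S9. C4 also carries a hydrogen and a benzene ring with five fluorine atoms, and S9 carries O3, drawn with a negative charge beside the positive charge on S9. In the other partner, C8-C7 is a triple bond, C7 carries a hydrogen and C8 carries the trifluoromethyl group. The step as drawn is `Fc1c(F)c(F)c(/[CH:4]=[S+:9]/[O-:3])c(F)c1F.FC(F)(F)[C:8]#[CH:7]>>Fc1c(F)c(F)c([C@@H:4]2[S:9][O:3][CH:7]=[C:8]2C(F)(F)F)c(F)c1F`. As drawn, from left to right, this step is a 1,3-dipolar cycloaddition of a sulfine (a thiocarbonyl oxide) to an alkyne.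

Now check the right-hand side atom by atom. C4 is bonded to C8 and O3 is bonded to C7, so two bonds form. The chain C4, S9, O3, C7, C8 closes on itself, giving a ring of five atoms. C4-S9 drops to a single bond. C8-C7 is drawn as a double bond on this side, with the hydrogen still on C7 and the trifluoromethyl group still on C8. The formal charges on S9 and O3 are gone from the drawing. C4 now has four different neighbours: the hydrogen, the fluorinated ring, S9 and C8.

A drawing gives atoms and their bonds. Heights and distances along the way have to come from a calculation. For those, unless something else is named, an energy here is an electronic energy at B3LYP-D3(BJ)/def2-SVP in the gas phase, and a barrier is counted from the complex of the two partners. The bond orders are of Wiberg's kind, in the IAO basis.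

Take the two pairs of atoms that must meet, C4 with C8 and O3 with C7. How far apart are they near the start of the stretch? 4% into the stretch of the path in which the bonds change, the electronic energy at B3LYP-D3(BJ)/def2-SVP in the gas phase stands at 7.3 kcal/mol above the complex of the two partners; C4-C8 is 2.69 Å long (bond order 0.06), O3-C7 is 2.41 Å long (0.09).

Where, then, does the transition state lie? The transition state lies at 38% of the stretch of the path in which the bonds change. And how high is it? The calculation gives a barrier in electronic energy above the complex of the two partners at B3LYP-D3(BJ)/def2-SVP in the gas phase that comes to 14.7 kcal/mol. Beside it stands a barrier in electronic energy above the complex of the two partners at ωB97M-V/def2-TZVP//B3LYP-D3(BJ)/def2-SVP in the gas phase that comes to 22.3 kcal/mol.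

How far have the bond changes come at that saddle point? Judged by how far the bond changes have come at the transition state, 30% on average (under 40% early, over 60% late), the transition state is early; the per cent of the stretch says where it lies on the way, which is another measure. Along the path the bonds change in one stage.

Past the saddle point, what has become of C4-C8 and O3-C7? 98% into the stretch of the path in which the bonds change, the electronic energy at B3LYP-D3(BJ)/def2-SVP in the gas phase stands at 39.0 kcal/mol below the complex of the two partners; C4-C8 is 1.64 Å long (bond order 0.93), O3-C7 is 1.37 Å long (1.08).

At 98% of that stretch the path is not yet at its end: the energy there lies 21.9 kcal/mol above the minimum at the product end of the path. The whole step carries a -60.9 kcal/mol reaction energy in electronic energy between the minima at the two ends of the path at B3LYP-D3(BJ)/def2-SVP in the gas phase. Oxidised sulfur needs a larger basis than def2-SVP. B3LYP-D3(BJ)/def2-SVP puts this step's reaction energy too low: on the same geometries ωB97M-V/def2-TZVP gives -53.2 kcal/mol.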